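I start with the drawing: `O=C(NC[C@H]1[C@H]2[C@@H]1[CH2:5][N:4]([C:1](=[O:3])[CH2:6]Cc1cc(Cl)cc(Cl)c1)[CH2:2]2)c1ccc2[nH]c(=O)oc2c1`. The origin of the coordinates and energies is a neural network potential named OrbMol v2. I walk in from the far left end. A benzene ring shares an edge with a cyclic carbamate, and the ring nitrogen there carries its hydrogen. The benzene ring bears an amide carbonyl. That amide nitrogen leads through a methylene to a cyclopropane. The cyclopropane is fused to a pyrrolidine ring, and the pyrrolidine nitrogen is N4. Its ring neighbours are C2 and C5, both methylenes. N4 also holds C1, the acyl carbon. C1 carries O3 and C6. From C6 a further methylene reaches a phenyl ring with chlorines on it. I stop at C1-N4. No bond forms or breaks: this is a rotation around the bond from carbon to nitrogen of a tertiary amide. The drawing leaves me questions. Which ring carbon holds the side of O3 at each end? Does N4 stay in one plane on the way up? Does the amide bond stretch? Does the chain on C1 ride along? What does the climb cost?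

I take the shape first. The side of O3 is held by C2 in the starting form and by C5 in the final form. The torsion O3-C1-N4-C5 is about 170° in the starting form, 62° at the top of the barrier and about 0° in the final form. The torsion angle O3-C1-N4-C2 is about -5° in the starting form, -66° at the top of the barrier and about 175° in the final form. At the top of the barrier C2 and C5 straddle the carbonyl plane and lean toward O3. C1-N4 measures 1.43 Å at the top of the barrier, against 1.35 Å in the starting form and 1.35 Å in the final form. The total of the bond angles around N4 reads about 340° at the top of the barrier, against 360° in the starting form and 360° in the final form. Only one of the two ways over the top was followed. I check the atoms on the carbonyl carbon next. C1-O3 is 1.22 Å in the starting form, 1.21 Å at the top of the barrier and 1.22 Å in the final form. C1-C6 is 1.52 Å in the starting form, 1.51 Å at the top of the barrier and 1.52 Å in the final form. A turn about C1-C6 comes with the motion.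

The potential imitates ωB97M-V with def2-TZVPD. Now I turn to the energies. Barriers count from the starting form, as gas-phase electronic energy. The path climbs over a 25.9 kcal/mol barrier. One starting conformer underlies the barrier. The step ends 7.4 kcal/mol above its start. From there the molecule faces a return barrier of 18.5 kcal/mol.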